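`C[S:7]Cc1cccc(Cl)c1.C=C[CH2:5][Cl:9]`

I start with the atoms that react. S7 carries a methyl group and a benzyl group, and the ring of that benzyl group has a chlorine at a meta position. C5 is a methylene carbon. It carries Cl9 on one side and a vinyl group on the other. Both molecules are neutral as drawn.

Now I write the step out: `C[S:7]Cc1cccc(Cl)c1.C=C[CH2:5][Cl:9]>>C=C[CH2:5][S@@+:7](C)Cc1cccc(Cl)c1.[Cl-:9]`.

The step drawn here, read from left to right, is a bimolecular alkylation of a sulfide by an alkyl halide to a sulfonium salt.

S7-C5 forms. C5-Cl9 breaks. On the right, S7 has three carbons and a positive charge, and Cl9 stands alone as an anion. So a neutral pair becomes a cation and an anion.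

What height do I put on this before any number? I go through what a forecaster reasoned from the structures alone. The forecaster reasoned that the soft sulfur lone pair should be moderately nucleophilic. The meta chlorine should damp that only slightly through the ring and the methylene. The vinyl group next to C5 should help the backside attack through conjugation. The forecaster judged chloride an adequate leaving group. The forecaster expected the surrounding medium to stabilise the emerging charges substantially. The forecaster thought the new carbon-sulfur bond weaker than the carbon-chlorine bond lost. The forecaster reasoned that two separated charges would stay costly even so. It concluded that the step should be uphill. It expected the barrier to sit above that reaction energy and to be moderated by the allylic position and the polarizable sulfur.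

Two questions remain. How high is the climb, and where does it end?

I fix the terms first. Barriers are counted from the separated molecules; unless something else is named they are given in electronic energy, in a conductor-like polarizable continuum model of acetonitrile, at ωB97M-V/def2-TZVP//B3LYP-D3(BJ)/ma-def2-SVP (with p functions on hydrogen); the geometries were optimised in that medium too.

The height comes first. The calculation gives a barrier of 18.9 kcal/mol in electronic energy above the separated molecules at ωB97M-V/def2-TZVP//B3LYP-D3(BJ)/ma-def2-SVP (with p functions on hydrogen) in a conductor-like polarizable continuum model of acetonitrile. On the height of the climb, the blind forecast of 22.0 kcal/mol for the barrier in electronic energy above the separated molecules at ωB97M-V/def2-TZVP//B3LYP-D3(BJ)/ma-def2-SVP (with p functions on hydrogen) in a conductor-like polarizable continuum model of acetonitrile was 3.1 kcal/mol too high.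

One saddle point can carry several such numbers. I keep the structures and change the kind of energy, one kind at a time.

The first change brings me to a barrier of 18.9 kcal/mol in electronic energy with zero-point energy above the separated molecules at ωB97M-V/def2-TZVP//B3LYP-D3(BJ)/ma-def2-SVP (with p functions on hydrogen) in a conductor-like polarizable continuum model of acetonitrile.

Enthalpy is the next kind. The enthalpy of activation is the heat content of the saddle point minus that of the separated molecules. Here I write down a barrier of 19.2 kcal/mol in enthalpy above the separated molecules at ωB97M-V/def2-TZVP//B3LYP-D3(BJ)/ma-def2-SVP (with p functions on hydrogen) in a conductor-like polarizable continuum model of acetonitrile.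

Now free energy. For it I take a barrier of 29.9 kcal/mol in free energy (harmonic, 1 atm) above the separated molecules at ωB97M-V/def2-TZVP//B3LYP-D3(BJ)/ma-def2-SVP (with p functions on hydrogen) in a conductor-like polarizable continuum model of acetonitrile. Treating the low modes after Grimme, I get a barrier of 31.5 kcal/mol in free energy (low modes after Grimme, 1 atm) above the separated molecules at ωB97M-V/def2-TZVP//B3LYP-D3(BJ)/ma-def2-SVP (with p functions on hydrogen) in a conductor-like polarizable continuum model of acetonitrile. Changing the standard state, I have a barrier of 28.0 kcal/mol in free energy (harmonic, 1 M) above the separated molecules at ωB97M-V/def2-TZVP//B3LYP-D3(BJ)/ma-def2-SVP (with p functions on hydrogen) in a conductor-like polarizable continuum model of acetonitrile. Both changes at once give a barrier of 29.6 kcal/mol in free energy (low modes after Grimme, 1 M) above the separated molecules at ωB97M-V/def2-TZVP//B3LYP-D3(BJ)/ma-def2-SVP (with p functions on hydrogen) in a conductor-like polarizable continuum model of acetonitrile.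

Next I hold the geometries fixed and change the level instead. With the saddle point and the minima on both sides kept as optimised at B3LYP-D3(BJ)/ma-def2-SVP (with p functions on hydrogen), the barrier in electronic energy above the separated molecules in a conductor-like polarizable continuum model of acetonitrile comes to 7.4 kcal/mol at B3LYP-D3(BJ)/ma-def2-SVP (with p functions on hydrogen), 10.5 kcal/mol at B3LYP-D3(BJ)/def2-TZVP, 19.6 kcal/mol at M06-2X/def2-TZVP, 15.0 kcal/mol at PBE0-D3(BJ)/def2-TZVP and 18.9 kcal/mol at ωB97M-V/def2-TZVP.

That leaves the second question: where does the step lead? The path shows a reaction energy of -5.2 kcal/mol in electronic energy between the minima at the two ends of the path at ωB97M-V/def2-TZVP//B3LYP-D3(BJ)/ma-def2-SVP (with p functions on hydrogen) in a conductor-like polarizable continuum model of acetonitrile. The same path shows a reaction energy of -9.0 kcal/mol in electronic energy between the minima at the two ends of the path at B3LYP-D3(BJ)/ma-def2-SVP (with p functions on hydrogen) in a conductor-like polarizable continuum model of acetonitrile. I then find a reaction energy of 0.3 kcal/mol in electronic energy between the separate, relaxed molecules of the two sides at ωB97M-V/def2-TZVP//B3LYP-D3(BJ)/ma-def2-SVP (with p functions on hydrogen) in a conductor-like polarizable continuum model of acetonitrile. The blind forecast of 9.0 kcal/mol for the reaction energy in electronic energy between the separate, relaxed molecules of the two sides at ωB97M-V/def2-TZVP//B3LYP-D3(BJ)/ma-def2-SVP (with p functions on hydrogen) in a conductor-like polarizable continuum model of acetonitrile was 8.7 kcal/mol too high.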